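The forecaster could see the structures of the substrate, the methyl radical and the product, together with the bonds that change, the level and the medium. It could see no number of the calculation. The reaction as drawn is `c1cc([c:7](O)[cH:6][c:4]1/C=C(/C(=O)N1CCNCC1)C)O[C@H]1[C@@H](O)[C@H](O)[C@H](O1)[C@H](C)O.[CH3:9]>>C(/C(=O)N1CCNCC1)(=C\[C:4]1C=CC(=[C:7](O)[C@H:6]1[CH3:9])O[C@H]1[C@H]([C@@H]([C@H](O1)[C@H](C)O)O)O)C`. The change drawn is an addition of a small carbon radical to a carbon of a six-membered aromatic ring. In the drawing, the methyl carbon C9 joins C6, a ring carbon that carries hydrogen and lies between C4 and C7. C4 bears the side chain, an alkene that ends in an amide carbonyl, and C7 bears a hydroxyl group. The ring carbon next to C7 on its other side carries an oxygen, and that oxygen links the ring to a five-membered ring with one oxygen in it. In the product as drawn, C6 carries both hydrogen and the methyl group, and the unpaired electron is drawn on C4. The drawing gives neither a barrier nor a length for the new bond at the transition state.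

The forecaster reasoned that attack at C6 would place spin on C4, on C7 and on the ring carbon para to C6. It reasoned that spin at C4 would spread into the attached alkene and toward the amide carbonyl. That spread should be partly felt at the saddle point and should lower the barrier noticeably. The hydroxyl group on C7 should add some donor stabilization. The forecaster expected polar effects to be small. The forecaster judged the transition state to be early, so the forming bond should remain long. The forecaster mistakenly reasoned that the added stabilization should move that bond slightly later on the early side, whereas by Hammond's postulate a more stable product radical means an earlier transition state.

A word on the energies: barriers count from the isolated molecules, in gas-phase electronic energy. Both geometries and energies were computed with OrbMol v2, which is a neural network potential.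

The calculation assigns the step a barrier of 6.3 kcal/mol. The blind guess of 6.5 kcal/mol for the barrier lies 0.2 kcal/mol over the calculated value. For the overall energy balance, the two sides differ by a -21.8 kcal/mol reaction energy between the isolated, relaxed molecules of the two sides. One starting conformer lies behind the barrier.

How do the ring bonds at C6 compare across the three structures? One of them shows C4-C6 of length 1.39 Å in the path's first minimum, C4-C6 at 1.42 Å in the transition state and C4-C6 at 1.51 Å at the product end of the path. The other shows C7-C6 at 1.39 Å at the path's start, C7-C6 at 1.41 Å at the saddle and C7-C6 at 1.49 Å at the end of the path. For the bond that forms, the optimised structures have C6-C9 of length 1.55 Å at the path's product end and C6-C9 at 2.24 Å at the saddle. The forecast of 2.30 Å for C6-C9 is 0.06 Å longer than the calculated value. The potential stands in for ωB97M-V in def2-TZVPD. To match DFT on steps of this kind, the energy of the separated reactants was raised by four tenths of a kcal/mol.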